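Start with the drawing, and with the groups that sit on or next to the reacting atoms: `[CH3:4][OH:3].CCOC(=O)C(C)(C)[CH:6]=[O:8]>>[CH2:4]=[O:3].CCOC(=O)C(C)(C)[CH2:6][OH:8]`. The step drawn here, read from left to right, is an uncatalysed transfer of two hydrogens from an alcohol to a carbonyl group.

What sits on the alcohol side? That alcohol is methanol. Its carbon, C4, carries three hydrogens, one of them named H4, and a single bond to O3, and O3 carries H3. C4 bears no further carbon, so no group of any kind stands beside the reacting atoms here.

And the carbonyl partner? It is an aldehyde. C6 is double-bonded to O8 and carries one hydrogen, which has no label in the drawing, and one carbon. That neighbouring carbon bears no hydrogen at all: it holds two methyl groups and an ethyl ester group. The ester group has a carbon-oxygen double bond of its own, yet none of its atoms carries a label. You will find that group, the two methyl groups and the ethyl chain drawn unchanged on the right.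

Now, where does each hydrogen go? Follow the labels. H4 travels from carbon to carbon: the H4-C4 bond breaks and the H4-C6 bond forms. H3 travels from oxygen to oxygen: the O3-H3 bond breaks and the H3-O8 bond forms. Meanwhile C4-O3 rises to a double bond, and C6-O8 drops to a single bond.

What stands on the right, then? You have formaldehyde, `[CH2:4]=[O:3]`, and `CCOC(=O)C(C)(C)[CH2:6][OH:8]`, an alcohol whose C6 now bears two hydrogens and whose O8 bears the former H3.

Gas phase, electronic energies, barriers from the separated molecules; the geometries come from B3LYP-D3(BJ)/def2-SVP. Between B3LYP-D3(BJ)/def2-SVP and B3LYP-D3(BJ)/def2-TZVP this step's barrier moves by +5.5 kcal/mol: from 19.6 kcal/mol to 25.1 kcal/mol. Of its class 123 steps are computed alike: for them that move has a median of +5.5 kcal/mol, and eight of ten lie between +4.4 kcal/mol and +6.3 kcal/mol: this step lies inside that span. The barrier at B3LYP-D3(BJ)/def2-SVP with the class's median added came within 1.1 kcal/mol of the barrier at B3LYP-D3(BJ)/def2-TZVP in eight of ten or more of these steps: allow for as much on a next step of the class. For this step the sum is 25.1 kcal/mol and the barrier at B3LYP-D3(BJ)/def2-TZVP 25.1 kcal/mol: 0.0 kcal/mol apart, within the allowance; taken as it is, the barrier at B3LYP-D3(BJ)/def2-SVP misses that at B3LYP-D3(BJ)/def2-TZVP by 5.5 kcal/mol; this step is one of the 123 steps counted.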